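`N#C[C@@H:7]1[C:9](=O)[CH:5]=[C:6]1c1ccccc1`

The bond that has to be broken is C9-C7, in this reaction: `N#C[C@@H:7]1[C:9](=O)[CH:5]=[C:6]1c1ccccc1>>N#C/[CH:7]=[C:6](/c1ccccc1)[CH:5]=[C:9]=O`. As drawn, from left to right, this step is an electrocyclic ring opening of a cyclobutenone to a vinylketene. On the left stands a four-membered ring of carbon atoms with one ketone and one ring double bond. C7 is joined to C9 and C6, C9 carries the ketone oxygen and is also joined to C5, and C5 and C6 share the double bond. C7 carries the cyano group and one hydrogen, C6 carries the phenyl group, and C5 carries one hydrogen. On the right stands an open chain with the ketene carbon C9 at one end, doubly bonded to its oxygen and to C5. No pair of atoms is joined on the right that was unjoined on the left, so the step makes no new sigma bond. C5-C6 drops to a single bond, C9-C5 rises to a double bond, and C6-C7 rises to a double bond. C7 is a stereocentre on the left and an alkene carbon on the right, where the cyano group stands trans to the phenyl group across C6-C7. Electronic energies in the gas phase are used throughout; both levels are run on one set of geometries, from B3LYP-D3(BJ)/def2-SVP; by reaction energy is meant the difference between the minima at the two ends of the path. At M06-2X/def2-TZVP this step's reaction energy is -5.1 kcal/mol; at ωB97M-V/def2-TZVP it is -2.9 kcal/mol; that is a shift of +2.2 kcal/mol. For this class (127 counted steps), the shift has a median of +2.6 kcal/mol, eight of ten from +2.1 kcal/mol to +3.4 kcal/mol; among those counted, this step lies inside that span. As to a further step of the class, add 2.6 kcal/mol to its reaction energy at M06-2X/def2-TZVP to estimate the one at ωB97M-V/def2-TZVP, usually to within 0.8 kcal/mol (how far that span reaches from its median); that margin is on the change of level alone. Applied to this step, the rule turns -5.1 kcal/mol into -2.5 kcal/mol (plus 2.6 kcal/mol); the value computed at ωB97M-V/def2-TZVP is -2.9 kcal/mol, 0.4 kcal/mol away, inside the margin.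

How often such an estimate holds was counted on some computed cases of the class; for further cases it may hold less often.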